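The question: which bonds change in this step, and what barrier does it have? On the left of `COC(=O)C[NH2+:1][BH3-:4].COC[N:9]=[CH2:7]>>COC(=O)C[NH:1][BH2:4].COC[NH:9][CH3:7]`, N1 of the amine borane `[BH3-:4][NH2+:1]CC(=O)OC` bears a methylene group that leads to the methyl ester group, and beside it H1, a second hydrogen and B4; B4 bears H4 and two other hydrogens. The step drawn here, read from left to right, is a transfer of two hydrogens from an amine borane to an imine. As drawn, N1 carries a formal positive charge and B4 a formal negative charge. The imine `[CH2:7]=[N:9]COC` has a methylene end, C7, double-bonded to N9, and N9 bears a methoxymethyl group. H1 passes from N1 to N9: H1-N1 breaks and H1-N9 forms. H4 passes from B4 to C7: B4-H4 breaks and H4-C7 forms. C7-N9 drops to a single bond. The boron product `[BH2:4][NH:1]CC(=O)OC` is neutral as drawn, with one hydrogen left on N1 and two on B4. In the amine `[CH3:7][NH:9]COC`, C7 is a methyl group on N9, and N9 bears the former H1 and the methoxymethyl group. The barriers told here are electronic energies, all at B3LYP-D3(BJ)/def2-SVP; the structures are the gas-phase ones throughout, and a solvent model is laid on them in single-point calculations; every barrier is taken from the separated molecules. For this step a barrier of 3.0 kcal/mol in the gas phase stands beside one of 7.9 kcal/mol in a conductor-like polarizable continuum model of toluene: a change of +4.9 kcal/mol. Looking at all 122 counted steps of this class, the median shift of the barrier is +5.2 kcal/mol; eight of ten lie between +3.7 kcal/mol and +6.1 kcal/mol; this step, itself counted, lies within that span. Where a further step of this class comes in, add 5.2 kcal/mol to its barrier in the gas phase to estimate the one in the conductor-like model of toluene, the margin being 1.5 kcal/mol, the farthest that the span runs from its median; that margin is on the change of medium alone. For the step at hand, 3.0 kcal/mol plus 5.2 kcal/mol gives 8.2 kcal/mol; the calculation in the conductor-like model of toluene gives 7.9 kcal/mol; the two lie 0.3 kcal/mol apart, inside the margin; without the 5.2 kcal/mol of the rule the gap is 4.9 kcal/mol. B3LYP-D3(BJ)/def2-SVP puts this step's gas-phase barrier too low: on the same geometries ωB97M-V/def2-TZVP gives 12.8 kcal/mol.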